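Notes on one step: `CO[C:8](=O)[CH-:3]S(C)(=O)=O.[CH2:6]=[CH:1][CH:7]=[O:9]>>CO[C:8](=O)[C@@H:3](S(C)(=O)=O)[CH2:6]/[CH:1]=[CH:7]/[O-:9]`.

The forecaster thought right away of the carbanion at C3, which would attack the terminal alkene carbon C6. It reasoned that the electrons of the alkene would shift along the conjugated chain and leave the negative charge on O9.

The step drawn here, read from left to right, is a conjugate addition to an unsaturated carbonyl compound. Partner A is `CO[C:8](=O)[CH-:3]S(C)(=O)=O`, which bears C3 and C8, and partner B is `[CH2:6]=[CH:1][CH:7]=[O:9]`, which bears C1, C6, C7 and O9.

Reading the drawing first. C3 carries the formal negative charge, one hydrogen, the ester carbon C8 and the sulfur of the methylsulfonyl group. In partner B, the methylene end C6 is doubly bonded to C1, C1 is joined to C7, and C7 is doubly bonded to O9. Comparing the two sides, C3-C6 forms, C6-C1 drops to a single bond, C1-C7 rises to a double bond and C7-O9 drops to a single bond, with the formal negative charge on O9 in the product. One bond forms and none breaks.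

Back to the forecast. The forecaster reasoned that the two groups on C3 would spread the charge out and leave a soft, rather unreactive nucleophile. It expected that part of that stabilisation would be given up once the new bond formed. The acceptor was thought to be strongly activated, with a carbonyl that could take up the charge easily. The forecaster expected the barrier to come from a balance: the delocalised nucleophile would raise it and the acceptor would hold it down. The forecaster assumed that the polar continuum would stabilise the separated anion about as well as the anion of the product. From that balance the forecaster inferred a central transition state. The C3-C6 distance there should be that of a partly formed single bond.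

Now the computed structures, geometry first. The path has a single stage. The path ends with a C3-C6 distance of 1.54 Å at the product end of the path, and the saddle point has a C3-C6 distance of 2.17 Å at the transition state. The forecast of 2.20 Å for C3-C6 came out 0.03 Å too long, which counts as a hit.

Next, how far have the bonds come at the saddle point? The charges are IAO charges and the bond orders are of Wiberg's kind, in the IAO basis, at B3LYP-D3(BJ)/ma-def2-SVP (with p functions on hydrogen). The forming bond shows a bond order of 0.39 for C3-C6 at the transition state, and C3-C6 has covered 39% of the way to its product bond order. The chain of partner B comes in with a bond order of 1.46 for C6-C1, a bond order of 1.31 for C1-C7 and a bond order of 1.57 for C7-O9. On the side of partner A stands a bond order of 1.15 for C8-C3. The blind forecast that the transition state would be central does not hold: the saddle point is early.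

Between the two molecules, partner A has given up 0.40 e of charge at the transition state, and partner B has taken up 0.40 e of charge at the transition state. For the frontier orbitals, partner A has the HOMO of partner A at -5.7 eV at B3LYP-D3(BJ)/ma-def2-SVP (with p functions on hydrogen), and partner B has the LUMO of partner B at -2.2 eV at B3LYP-D3(BJ)/ma-def2-SVP (with p functions on hydrogen). The gap from the HOMO of partner B to the LUMO of partner A at B3LYP-D3(BJ)/ma-def2-SVP (with p functions on hydrogen), 7.9 eV, is larger than the gap from the HOMO of partner A to the LUMO of partner B at B3LYP-D3(BJ)/ma-def2-SVP (with p functions on hydrogen), 3.5 eV.

Energies come last in these notes. For later me: unless something else is named, an energy here is an electronic energy at M06-2X/def2-TZVP on geometries from B3LYP-D3(BJ)/ma-def2-SVP (with p functions on hydrogen) in a conductor-like polarizable continuum model of dimethyl sulfoxide, and a barrier is counted from the separated molecules; the geometries were optimised in that medium too. On the cost of reshaping each partner, the electronic distortion energy of partner B at B3LYP-D3(BJ)/ma-def2-SVP (with p functions on hydrogen) in a conductor-like polarizable continuum model of dimethyl sulfoxide, 7.4 kcal/mol, is larger than that of partner A, 2.3 kcal/mol. Against that cost stands an electronic interaction energy of -9.6 kcal/mol between the two distorted partners at the transition state at B3LYP-D3(BJ)/ma-def2-SVP (with p functions on hydrogen) in a conductor-like polarizable continuum model of dimethyl sulfoxide. For the step as a whole, the calculation has a reaction energy in electronic energy between the separate, relaxed molecules of the two sides at M06-2X/def2-TZVP//B3LYP-D3(BJ)/ma-def2-SVP (with p functions on hydrogen) in a conductor-like polarizable continuum model of dimethyl sulfoxide that comes to -11.6 kcal/mol. The climb itself comes out as a 4.9 kcal/mol barrier in electronic energy above the separated molecules at M06-2X/def2-TZVP//B3LYP-D3(BJ)/ma-def2-SVP (with p functions on hydrogen) in a conductor-like polarizable continuum model of dimethyl sulfoxide. The blind forecast of 10.0 kcal/mol for the barrier in electronic energy above the separated molecules at M06-2X/def2-TZVP//B3LYP-D3(BJ)/ma-def2-SVP (with p functions on hydrogen) in a conductor-like polarizable continuum model of dimethyl sulfoxide came out 5.1 kcal/mol too high.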